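The question is which bonds change in the reaction `CC(C)(C)C=[C:9]=[O:4].C[C:5](Cl)=[C:6]=O>>CC(C)(C)/C=[C:9]1\[O:4][C:6](=O)[C@@:5]1(C)Cl` and how high the barrier of this step is.

The answer starts from the groups on the reacting atoms. In `CC(C)(C)C=[C:9]=[O:4]` a tert-butyl group stands on the carbon next to C9, and that carbon also carries one hydrogen. C9 itself bears no substituent: it has one double bond to that carbon and one to O4, and O4 is a terminal oxygen. In `C[C:5](Cl)=[C:6]=O` a methyl group and a chlorine atom both stand directly on C5. C5 is double-bonded to C6, and C6 is double-bonded to an unlabelled oxygen. Each reactant is a ketene, with two double bonds in a row on its central carbon. The central carbons are C9 and C6. In the tert-butyl ketene the substituted carbon lies outside the labelled atoms, and in the chloro ketene the substituted carbon is C5 itself.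

The product `CC(C)(C)/C=[C:9]1\[O:4][C:6](=O)[C@@:5]1(C)Cl` is drawn with a four-membered ring of three carbons and one oxygen. Going round it from C5, the ring atoms are C6, O4 and C9, and C9 is bonded back to C5. O4 now bridges C9 and C6. C6 keeps its unlabelled oxygen as a carbonyl group, so the ring holds an ester linkage. C5 carries four different substituents: methyl, chlorine, C6 and C9. C9 keeps a double bond outside the ring to the carbon with the tert-butyl group. The height of the barrier for this reorganisation is the remaining question.

Each number in a solvent rests on single points at the gas-phase geometries, in electronic energy at B3LYP-D3(BJ)/def2-SVP, and is set against the gas phase; the barrier is counted from the complex of the two partners; up to 0.5 kcal/mol counts as about the same. The calculation finds a barrier of 20.9 kcal/mol in the gas phase. For acetonitrile, the conductor-like model lowers the barrier by 3.1 kcal/mol; SMD lowers it by 2.5 kcal/mol. For toluene, the conductor-like model lowers the barrier by 1.6 kcal/mol; SMD lowers it by 0.9 kcal/mol. Of the two solvents in the conductor-like model, acetonitrile gives the lower barrier, by 1.5 kcal/mol. The charges are IAO charges. The labelled atoms are C9 and O4 of the tert-butyl ketene and C5 and C6 of the chloro ketene as drawn; C5-C9 forms, C6-O4 forms, C5-C6 drops to a single bond and C9-O4 drops to a single bond. At the transition state the labelled atoms bear about as much charge, signs aside, as at the reactant end of the path. Of every 100 steps computed alike whose labelled atoms bear about as much charge, signs aside, at the transition state, acetonitrile in the conductor-like model lowers the barrier in 55, leaves it about the same in 33 and raises it in 12: this step is one of the 55 with the lower barrier; in SMD acetonitrile lowers this step's barrier.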